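In `COC[n:5]1[n:1][c:9](-c2ccccc2)[o:3][c:6]1=O>>COC[N-:5][N+:1]#[C:9]c1ccccc1.O=[C:6]=[O:3]`, a methoxymethyl group sits on N5, a phenyl group sits on C9, and C6, which lies between N5 and O3, carries a carbonyl oxygen outside the ring. The step drawn here, read from left to right, is a loss of carbon dioxide from a 1,3,4-oxadiazol-2(3H)-one to a nitrile imine.

Reading round the ring of `COC[n:5]1[n:1][c:9](-c2ccccc2)[o:3][c:6]1=O`, the atoms run N5, N1, C9, O3, C6, and C6 closes back onto N5, so the ring has five members: two carbons, two nitrogens and one oxygen. N1 carries no substituent; its only neighbours are N5 and C9. O3 likewise has only its two ring neighbours, C9 and C6. The methoxymethyl group joins N5 through its methylene carbon, which carries the methoxy oxygen, and a methyl group ends the chain. The phenyl group joins C9 directly through one of its ring carbons. Both groups appear unaltered in `COC[N-][N+]#Cc1ccccc1`.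

Two ring bonds break in this step. C9-O3 breaks, which parts the ring oxygen from the carbon bearing the phenyl group. N5-C6 breaks, which parts the carbonyl carbon from the nitrogen bearing the methoxymethyl group. The ring is gone. C6, with its carbonyl oxygen and O3, leaves as `O=[C:6]=[O:3]`, where C6-O3 rises to a double bond. The open chain left behind has a new triple bond: C9-N1 rises to a triple bond. N1 now bears a formal positive charge, and N5 bears a formal negative charge beside its methoxymethyl group.

Both barriers are electronic energies in the gas phase, counted from the reactant at its lowest located minimum, on geometries from B3LYP-D3(BJ)/def2-SVP. From B3LYP/def2-SVP to B3LYP-D3(BJ)/def2-SVP this step's barrier goes from 52.5 kcal/mol to 52.2 kcal/mol: by -0.3 kcal/mol. Its class, 83 steps computed alike, has a median of +0.1 kcal/mol for that change, with eight of ten from -0.2 kcal/mol to +0.2 kcal/mol: this step lies under the lower end of that span. A small median move, +0.1 kcal/mol: what counts on a next step of this class computed alike is the allowance, 0.3 kcal/mol around the barrier at B3LYP/def2-SVP with the median added: it held in eight of ten or more of these steps. This step's own sum, 52.6 kcal/mol, misses its barrier at B3LYP-D3(BJ)/def2-SVP by 0.4 kcal/mol: more than the allowance; taken as it is, the barrier at B3LYP/def2-SVP misses that at B3LYP-D3(BJ)/def2-SVP by 0.3 kcal/mol; this step is one of the 83 steps counted.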